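I begin with what the forecaster had. It saw the drawn structures and the list of bonds that change. It saw no energy, no length and no bond order. I put the same step in front of me: `C=[CH:7][C:8](=C)[C:2](N)(O)[NH2:6]>>C=[C:8]=[C:2](N)O.C=[CH:7][NH2:6]`.

I read the left side. C2 carries N6, a second amino group, a hydroxyl group and C8. C8 carries a methylene end through a double bond, and it also carries C7. C7 is the inner carbon of a vinyl group.

Now the right side. C8 has two double bonds, one to its methylene end and one to C2. C7 keeps its vinyl double bond and now holds N6. The amino group N6 has moved from C2 to C7. I commit to that reading. N6-C7 forms. C8-C7 breaks. C2-N6 breaks. C2-C8 rises to a double bond. The reacting atoms N6, C2, C8 and C7 make a ring of four atoms.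

Now the forecaster's reasoning, kept short. The forecaster judged this four-center array to be an unfavorable one. It expected the substitution at C2 to soften the step. The second amino group and the hydroxyl group on C2 should stabilize the cation that builds up as C2-N6 loosens. The forecaster reasoned that the barrier should stay under that of a purely forbidden four-center process. It guessed one figure for the barrier from these two pulls. The forecaster expected C8-C7 to be clearly stretched at the saddle point. It expected N6-C7 to be a touch longer than that. The two changes should be roughly balanced, and that would put the transition state near the middle of the path.

I turn to the calculation and take the geometry now. The search ends on a structure with a single imaginary frequency of 469i cm-1.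

I want the new bond. The bond between N6 and C7 finishes as N6-C7 at 1.39 Å at the product end of the path. The calculation has N6-C7 at 1.64 Å at the transition state. The forecast of 2.10 Å for N6-C7 is 0.46 Å longer than the calculated value.

Now the bond that breaks between the two carbons. The path goes from C8-C7 at 1.48 Å at the reactant end of the path to C8-C7 at 1.53 Å at the transition state. The forecast of 2.05 Å for C8-C7 is 0.52 Å longer than the calculated value.

There remains the bond that N6 leaves. The path takes it from C2-N6 at 1.46 Å at the reactant end of the path to C2-N6 at 2.14 Å at the transition state.

What moves in the imaginary mode? C2-N6 makes up 53% of the stretching of the three forming and breaking bonds in the imaginary mode. N6-C7 makes up 45% of the stretching of the three forming and breaking bonds in the imaginary mode. C8-C7 makes up 2% of the stretching of the three forming and breaking bonds in the imaginary mode.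

I need a measure for the electrons next. The bond orders are of Wiberg's kind, in the IAO basis and the charges are IAO charges, at B3LYP-D3(BJ)/def2-SVP.

How far has each bond come? I read N6-C7 with a bond order of 0.72 at the transition state, C8-C7 with a bond order of 0.94 and C2-N6 with a bond order of 0.34. Beside them stands C2-C8 with a bond order of 1.01. I go through the progress bond by bond. N6-C7 has made 62% of its change in bond order. C8-C7 has made 12% of its change in bond order. C2-N6 has made 66% of its change in bond order. The forming of N6-C7 runs ahead of the breaking of C8-C7, so these changes are less balanced than the forecaster expected. The step as a whole carries a synchronicity of 0.63 at the transition state. The three forming and breaking bonds have made 47% of their change in bond order on average at the transition state. The blind forecast that the transition state would be central holds: the saddle point is central.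

Now the charges, atom by atom. For the carbon that receives the nitrogen I read C7 with a charge of -0.13 e at the reactant end of the path and then C7 with a charge of 0.00 e at the transition state. For the nitrogen I read N6 with a charge of -0.57 e at the reactant end of the path and then N6 with a charge of -0.55 e at the transition state.

That leaves the energies. What follows is electronic energy at M06-2X/def2-TZVP on geometries from B3LYP-D3(BJ)/def2-SVP in the gas phase wherever nothing else is named, with each barrier counted from the minimum at the reactant end of the path.

I take the two ends of the path. The step comes to a reaction energy of 28.0 kcal/mol in electronic energy between the minima at the two ends of the path at M06-2X/def2-TZVP//B3LYP-D3(BJ)/def2-SVP in the gas phase.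

The height of the saddle point is the last thing I ask for. Keeping the structures of the saddle point and of the minima on both sides as B3LYP-D3(BJ)/def2-SVP gave them, the barrier in electronic energy above the minimum at the reactant end of the path in the gas phase is 70.8 kcal/mol at B3LYP-D3(BJ)/def2-SVP, 75.8 kcal/mol at ωB97M-V/def2-TZVP and 77.4 kcal/mol at M06-2X/def2-TZVP. The blind forecast of 47.0 kcal/mol for the barrier in electronic energy above the minimum at the reactant end of the path at M06-2X/def2-TZVP//B3LYP-D3(BJ)/def2-SVP in the gas phase lies 30.4 kcal/mol under the calculated value.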